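A: Two bonds have to break in `N#Cc1ccc([C:10]2=[C:6](Cl)[C:9](=[O:3])[C:7](=[O:2])[O:5]2)cc1>>N#Cc1ccc([C:10]([C:6](Cl)=[C:9]=[O:3])=[O:5])cc1.[C-:7]#[O+:2]`: O5-C7 and C7-C9, and none is drawn as forming.

B: Where does that leave C7?

A: C7 goes off with O2 as `[C-:7]#[O+:2]`. The five-membered ring of `N#Cc1ccc([C:10]2=[C:6](Cl)[C:9](=[O:3])[C:7](=[O:2])[O:5]2)cc1` holds O5, C7, C9, C6 and C10, and with both bonds gone it stands open in `N#Cc1ccc(C(=O)C(Cl)=C=O)cc1`.

B: And what happens among the atoms left behind?

A: O5-C10 rises to a double bond, C9-C6 rises to a double bond, and C6-C10 drops to a single bond, while in the departing fragment C7-O2 rises to a triple bond. C9 keeps O3 and is now joined to C6 alone. C6 keeps the chlorine, and C10 keeps the benzene ring with the cyano group.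

A: The step drawn here, read from left to right, is a loss of carbon monoxide from a furan-2,3-dione to an alpha-oxoketene.

B: At which level were the structures found?

A: The saddle point and the minima on both sides were optimised at B3LYP-D3(BJ)/def2-SVP, and each other level is a single point on those geometries.

B: Two things are open, then. How high does the saddle point stand above the reactant, and how far does that number differ from level to level?

A: Unless something else is named, an energy here is an electronic energy at B3LYP-D3(BJ)/def2-SVP in the gas phase, and a barrier is counted from the reactant at its lowest located minimum.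

B: Take the basis set alone, with the functional kept. What does that change do?

A: In electronic energy in the gas phase, the change from B3LYP-D3(BJ)/def2-SVP to B3LYP-D3(BJ)/def2-TZVP//B3LYP-D3(BJ)/def2-SVP lowers the barrier, counted from the reactant at its lowest located minimum, by 3.8 kcal/mol.

B: And the next level, with another functional and another basis set?

A: In electronic energy in the gas phase, the change from B3LYP-D3(BJ)/def2-SVP to M06-2X/6-31G(d)//B3LYP-D3(BJ)/def2-SVP raises the barrier, counted from the reactant at its lowest located minimum, by 1.2 kcal/mol.

B: The last one has another functional on the basis set of the geometry. What does that change do?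

A: In electronic energy in the gas phase, the change from B3LYP-D3(BJ)/def2-SVP to ωB97X-D/def2-SVP//B3LYP-D3(BJ)/def2-SVP raises the barrier, counted from the reactant at its lowest located minimum, by 3.8 kcal/mol.

B: Those are the shifts. What are the barriers themselves, in the same order?

A: One set of structures, the saddle point and the minima on both sides as optimised at B3LYP-D3(BJ)/def2-SVP, gives a barrier in electronic energy above the reactant at its lowest located minimum in the gas phase of 34.4 kcal/mol at B3LYP-D3(BJ)/def2-SVP, 30.6 kcal/mol at B3LYP-D3(BJ)/def2-TZVP, 35.6 kcal/mol at M06-2X/6-31G(d) and 38.2 kcal/mol at ωB97X-D/def2-SVP.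

B: Now the other end of the step, the two product molecules against the reactant. What does the level of the geometry give for them?

A: For this end of the step the calculation arrives at a reaction energy of 28.2 kcal/mol between the separate, relaxed molecules of the two sides, in electronic energy at B3LYP-D3(BJ)/def2-SVP in the gas phase.

B: And with the basis set changed alone?

A: Next comes a reaction energy of 21.6 kcal/mol between the separate, relaxed molecules of the two sides, in electronic energy at B3LYP-D3(BJ)/def2-TZVP//B3LYP-D3(BJ)/def2-SVP in the gas phase.

B: What do the remaining two levels give, in the same order as before?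

A: The third level comes to a reaction energy of 25.9 kcal/mol between the separate, relaxed molecules of the two sides, in electronic energy at M06-2X/6-31G(d)//B3LYP-D3(BJ)/def2-SVP in the gas phase. The fourth comes to a reaction energy of 27.9 kcal/mol between the separate, relaxed molecules of the two sides, in electronic energy at ωB97X-D/def2-SVP//B3LYP-D3(BJ)/def2-SVP in the gas phase.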